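Let us stand at the reactant end of the path and write the two partners on the board, with labels on the reacting atoms: `C[O:5][C:1]Cl.N#Cc1ccc([SiH3:8])cc1>>C[O:5][C@@H:1](Cl)[SiH2:8]c1ccc(C#N)cc1`. Take the left partner. C1 is the carbene carbon, and as drawn it carries two substituents, the methoxy group through O5 and a chlorine atom. Now the right partner. Si8 carries three hydrogens, H8 is our name for the one that moves, and its fourth bond goes to a benzene ring with a cyano group in the para position. On the right of the arrow, C1 holds four substituents: O5, the chlorine, Si8 and the former H8. Si8 keeps its ring and its two unnamed hydrogens. O5 keeps its methyl group, and the cyano group and the ring are drawn alike on both sides. Reading the drawing atom by atom, we count two bonds that form, C1-Si8 and C1-H8, and one that breaks, Si8-H8. The three named atoms C1, Si8 and H8 are the ones to keep our eyes on.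

The step drawn here, read from left to right, is an insertion of a singlet carbene into the Si-H bond of a hydrosilane.

Three things stay open on this board: where on the path the transition state lies, how high it stands, and how far the bond changes have come there. Two conventions go up next. The level is B3LYP-D3(BJ)/def2-SVP in the gas phase, the energies are given in electronic energy and a barrier is counted from the complex of the two partners, unless something else is named. By bond order is meant the Wiberg bond order in the IAO basis.

How long are C1-Si8, C1-H8 and Si8-H8 on the climb, what are their bond orders there, and how high does the energy stand? The point at 26% of the stretch of the path in which the bonds change has an electronic energy at B3LYP-D3(BJ)/def2-SVP in the gas phase of 5.1 kcal/mol above the complex of the two partners, with 2.57 Å for C1-Si8 (bond order 0.17), 2.36 Å for C1-H8 (0.05), 1.50 Å for Si8-H8 (0.89).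

Where does the transition state lie? The transition state lies at 74% of the stretch of the path in which the bonds change. Again we read the three bonds among C1, Si8 and H8. The point at 74% of the stretch of the path in which the bonds change has an electronic energy at B3LYP-D3(BJ)/def2-SVP in the gas phase of 10.6 kcal/mol above the complex of the two partners, with 2.05 Å for C1-Si8 (bond order 0.54), 1.78 Å for C1-H8 (0.32), 1.60 Å for Si8-H8 (0.56).

How high is that climb? The calculation gives a 10.6 kcal/mol barrier above the complex of the two partners, in electronic energy at B3LYP-D3(BJ)/def2-SVP in the gas phase. Right beside it stands a 10.9 kcal/mol barrier above the complex of the two partners, in electronic energy at ωB97M-V/def2-TZVP//B3LYP-D3(BJ)/def2-SVP in the gas phase.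

How far have the bond changes come at the transition state? Judged by how far the bond changes have come at the transition state, 46% on average (under 40% early, over 60% late), the transition state is central; the per cent of the stretch says where it lies on the way, which is another measure. The path has a single stage.

The path goes on beyond the point at 74% of the stretch of the path in which the bonds change: the energy there is still 66.8 kcal/mol above the minimum at the product end of the path. For the step we have a reaction energy that comes to -56.2 kcal/mol between the minima at the two ends of the path, in electronic energy at B3LYP-D3(BJ)/def2-SVP in the gas phase.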